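What can be read off the drawings alone? The reactant `N#[C:6][CH:1]=O` carries a formyl carbon, C1, with its hydrogen and its carbonyl oxygen, and next to it the cyano carbon C6, which is triply bonded to nitrogen. The reactant `O=[C:9]=[O:5]` offers a carbon, C9, between two oxygens, one of them O5. In the product `N#[C:6][C:9](=O)[O:5][CH:1]=O` the cyano group sits on C9, and O5 bridges C9 and C1.

Which bonds have to change for that? C9-C6 forms. C1-O5 forms. C1-C6 breaks. C9-O5 drops to a single bond. The reacting atoms C1, C6, C9 and O5 make a ring of four atoms at the transition state.

What would one expect without a calculation? The forecaster reasoned that an exchange of sigma bonds across a four-membered ring, with neither metal nor base, should be hard. It reasoned that the linear partner would resist being bent and that the bond to be cut should be strong. The forecaster thought that the reaction energy would give little help, so a very high barrier was expected. On timing, the forecaster pictured C6 as the nucleophilic carbon and C9 as the electrophilic one. C6 was expected to start bonding to C9 while its old bond to C1 was still largely intact, and O5 was expected to close onto C1 only as that old bond gave way. The forecaster assumed a roughly thermoneutral reaction and expected the transition state near the middle of the path. The forecaster argued that the lag between making and breaking would make the path read as two stages.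

Before any number can be trusted, what do the numbers mean? On convention, the level is B3LYP-D3(BJ)/def2-SVP in the gas phase and the energies are given in electronic energy, unless something else is named; a barrier is counted from the complex of the two partners. As for the bonds, the bond orders are of Wiberg's kind, in the IAO basis.

Where do the three bonds of the ring stand on the way up? In the calculation, at 25% of the stretch of the path in which the bonds change the electronic energy at B3LYP-D3(BJ)/def2-SVP in the gas phase is 47.8 kcal/mol above the complex of the two partners, with C9-C6 at 2.07 Å (bond order 0.18), C1-O5 at 2.00 Å (0.16), C1-C6 at 1.73 Å (0.72).

How high is the top? The path's own summit is a barrier in electronic energy above the complex of the two partners at B3LYP-D3(BJ)/def2-SVP in the gas phase that comes to 60.6 kcal/mol. A second level on the same geometry yields a barrier in electronic energy above the complex of the two partners at ωB97M-V/def2-TZVP//B3LYP-D3(BJ)/def2-SVP in the gas phase that comes to 64.4 kcal/mol. The blind forecast of 60.0 kcal/mol for the barrier in electronic energy above the complex of the two partners at B3LYP-D3(BJ)/def2-SVP in the gas phase lies 0.6 kcal/mol under the calculated value and counts as a hit.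

And where on the path is that summit? By the computed bond changes, the transition state comes at 43% of the stretch of the path in which the bonds change. On its position, the blind forecast that the transition state would be central holds: judged by how far the bond changes have come, the transition state is central.

What do the same three bonds look like just past the top? There, at 49% of the stretch of the path in which the bonds change the electronic energy at B3LYP-D3(BJ)/def2-SVP in the gas phase is 58.8 kcal/mol above the complex of the two partners, with C9-C6 at 1.77 Å (bond order 0.59), C1-O5 at 1.83 Å (0.43), C1-C6 at 1.96 Å (0.32).

Does one bond go through its change at a different place from the others? The computed midpoints can be set side by side: C1-C6 reaches half of its change at 39% of the stretch of the path in which the bonds change, C9-C6 reaches half of its change at 44% of that stretch, and C1-O5 reaches half of its change at 55% of that stretch. At the saddle point itself, C1-C6 is further along than C1-O5 at the transition state.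

Now the sequence of making and breaking. The blind forecast that C9-C6 would change before C1-C6 along the path stays open: the calculation does not settle it.

That leaves the number of stages: the forecast that the path would run in two stages does not hold: the path has a single stage.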